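Bonds to make and break, by label, starting from the drawing: `N#CC[C:2]([CH:3]=[CH2:7])=[N+:4]=[N-:8]>>N#CC[C:2]1=[CH:3][CH2:7][N:8]=[N:4]1`. As drawn, from left to right, this step is a 1,5-electrocyclisation of a vinyldiazo compound to a 3H-pyrazole. C7-N8 is the new bond, and no bond breaks outright. C7-C3 and C2-N4 drop to single bonds, and C3-C2 rises to a double bond. On the left stands an open chain: C2 carries a cyanomethyl group, a vinyl group made of C3 and C7, and the diazo unit, with N4 bonded to C2 and N8 at the end. N4 bears a formal plus charge and N8 a formal minus charge. On the right stands a five-membered ring of C2, C3, C7, N8 and N4, with no formal charges. C7 is a methylene end with two hydrogens, C3 bears one hydrogen, and N8 bears none. Both levels are run on one set of geometries, from B3LYP-D3(BJ)/def2-SVP; reaction energies are differences between the reactant and the product, each at its lowest located minimum; all energies are electronic energies in the gas phase. The reaction energy of this step is -9.3 kcal/mol at B3LYP/def2-SVP, -9.1 kcal/mol at B3LYP-D3(BJ)/def2-SVP, a shift of +0.2 kcal/mol. For this class (97 counted steps), the same change of level shifts the reaction energy by +0.4 kcal/mol in the median, by 0.0 kcal/mol to +0.7 kcal/mol in eight of ten; this step is among those counted and lies inside that span. On a further step of the class, add 0.4 kcal/mol to the value at B3LYP/def2-SVP, and the result estimates its reaction energy at B3LYP-D3(BJ)/def2-SVP, usually to within 0.4 kcal/mol, that span's farthest reach from its median; the margin is on the shift between the two levels alone, not on how accurate either level is. On this step: -9.3 kcal/mol plus 0.4 kcal/mol gives -8.9 kcal/mol, where B3LYP-D3(BJ)/def2-SVP gives -9.1 kcal/mol; 0.2 kcal/mol apart, inside the margin.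

How often such an estimate holds was counted on some computed cases of the class; for further cases it may hold less often.

B3LYP-D3(BJ)/def2-SVP puts this step's reaction energy too high: on the same geometries ωB97M-V/def2-TZVP gives -17.3 kcal/mol.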